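Notes to self on the fragmentation of `[H]/N=C(\N)OCOCC`. What the forecaster could see: the drawn structures of both sides, the list of bonds that change, the method and the medium. What it could not see: any length, any bond order, any energy from the calculation.

The structures, for my own orientation. The labelled reaction is `[H]/[N:6]=[C:2](\N)[O:4][CH2:3][O:8][CH2:7]C>>[O:8]=[CH2:3].C[CH2:7][NH:6][C:2](N)=[O:4]`. In the reactant, C2 carries an amino group, a double bond to N6 and a single bond to O4. O4 is bonded to the methylene carbon C3, C3 to O8, and O8 to C7, the methylene carbon of the ethyl group. On the product side there are two molecules, `[CH2:3]=[O:8]` and `C[CH2:7][NH:6][C:2](N)=[O:4]`. Comparing the drawings: C7-N6 forms, C7-O8 breaks, and C3-O4 breaks. C3-O8 rises to a double bond, C2-O4 rises to a double bond, and C2-N6 drops to a single bond. The six reacting atoms N6, C2, O4, C3, O8 and C7 make a ring of six atoms at the transition state.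

Now the forecast, in brief. The forecaster pictured six electrons moving around that ring, with the ethyl carbon handed from oxygen to nitrogen in a substitution-like arrangement. It reasoned that an alkyl carbon should transfer with more difficulty than a hydrogen would, because the carbon would have to hold two partial bonds with poor directional overlap. The forecaster thought the product side should be helped by two new carbonyl groups, and it judged the lone pair on the imine nitrogen to be a reasonable internal nucleophile. It also argued that a primary carbon should keep the substitution-like part from costing more than necessary. The forecaster assumed that the developing charges would have no support from any surroundings, and the barrier was guessed on these reasons. For the geometry, the forming bond to nitrogen was expected to be long, as in a substitution-type saddle point, and the carbon-oxygen bond at the acetal-like carbon was expected to be stretched to a similar degree. The forecaster reasoned that bond making and bond breaking would be balanced, so that the transition state should be central.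

The RGD1 data set reports no path followed from this saddle point at a DFT level; it assigned the saddle point to this reaction with a trained classifier. The saddle point and the energies are the set's: electronic energies at B3LYP-D3/TZVP in the gas phase, each side as the set optimised it, each molecule on its own. Ours, at B3LYP-D3(BJ)/def2-SVP on the set's geometries, are the bond orders (Wiberg, IAO basis) and the IAO charges.

Geometry comes next in these notes, beginning with the new bond. The optimised saddle point has C7-N6 at 2.22 Å at the transition state, with a bond order of 0.36 for C7-N6. On that distance: the forecast of 2.05 Å for C7-N6 was 0.17 Å too short. The partner bond at the same carbon is C7-O8, and the structure shows C7-O8 at 2.20 Å, with a bond order of 0.36 for C7-O8.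

Then the bond that releases the one-carbon fragment. Here the calculation finds C3-O4 at 1.62 Å, along with a bond order of 0.63 for C3-O4. The forecast of 1.95 Å for C3-O4 was 0.33 Å too long. Setting the two breaking bonds side by side: C7-O8 at the transition state, 2.20 Å, is longer than C3-O4, 1.62 Å.

The three bonds that only change their order are worth a line for later. The bond orders come out as a bond order of 1.36 for C3-O8 at the transition state, a bond order of 1.23 for C2-O4 and a bond order of 1.51 for C2-N6.

How far has each bond changed at the saddle point? In shares of the change in bond order: C7-N6 has made 36% of its change in bond order, and C7-O8 has made 61% of its change in bond order. For the third bond, C3-O4 has made 30% of its change in bond order. Two comparisons I can write down: at the transition state, C7-N6 is less advanced than C7-O8, and at the transition state, C7-O8 is further along than C3-O4. As an overall figure, the three forming and breaking bonds have made 42% of their change in bond order on average at the transition state, and the same picture has a synchronicity of 0.77 at the transition state. Regarding the position of the saddle point, the blind forecast that the transition state would be central holds: the transition state is central.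

Finally the energies. Between the two sides the data set has a reaction energy of -6.7 kcal/mol. For the back reaction there is a reverse barrier of 72.9 kcal/mol above the separate products. In the forward direction the computed result is a barrier above the reactant that comes to 66.2 kcal/mol. Against this number, the blind forecast of 45.0 kcal/mol for the barrier was 21.2 kcal/mol too low.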